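On the board we have `C[C:1](=[C:3]=O)[CH:7](C)N>>C[CH:1]1[C:3](=O)[C:7]1(C)N` and, beneath it, `O=[c:6]1[nH][c:4](O)[cH:2][o:11]1>>O=[C:6]1N[C:4]1(O)[CH:2]=[O:11]`. Both arrows lead from one molecule to one molecule, and both end at a ring of three atoms that has a carbonyl carbon in it. We take the first reaction whole, then the second, and then we set them side by side.

What goes in is `C[C:1](=[C:3]=O)[CH:7](C)N`, a ketene. C1 is the terminal carbon of the cumulated unit: it is doubly bonded to C3, and C3 in turn is doubly bonded to its oxygen. C1 also carries a methyl group and is singly bonded to C7. C7 is a saturated carbon with four different neighbours: C1, a methyl group, an amino group and the hydrogen H7. There is no ring anywhere in the molecule. Counting the bonds to hydrogen off the drawing, we get three in each methyl group, two in the amino group and one at C7, nine altogether.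

Now the changes. H7 leaves C7 and lands on C1: C7-H7 breaks and C1-H7 forms. C7 takes the carbonyl carbon as its new neighbour: C7-C3 forms. C1-C3 drops to a single bond, while the oxygen on C3 stays doubly bonded. C1, C3 and C7 were a chain with C1 in the middle; now they are a ring of three carbons, and the product `C[CH:1]1[C:3](=O)[C:7]1(C)N` is a cyclopropanone. In it C1 holds a methyl group and the former H7, C3 is the carbonyl carbon, and C7 keeps its methyl and amino groups. Two bonds form and one breaks. The reacting atoms C1, C3, C7 and H7 form a ring of four at the saddle point.

All barriers here stand at ωB97M-V/def2-TZVP on geometries from B3LYP-D3(BJ)/def2-SVP in the gas phase; each barrier is counted from the minimum at the reactant end of the path. Zero-point and thermal terms come from a frequency calculation at B3LYP-D3(BJ)/def2-SVP, at 298.15 K. The barrier of the first reaction, kind by kind, in kcal/mol: 66.3 (electronic energy), 63.3 (with zero-point energy), 63.0 (enthalpy), 63.9 (free energy, harmonic, 1 atm), 63.6 (free energy, low modes after Grimme, 1 M).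

We turn to the second reaction. What goes in is `O=[c:6]1[nH][c:4](O)[cH:2][o:11]1`, a heterocycle with a ring of five atoms. Going round it we meet C6, the nitrogen, C4, C2 and O11, and O11 is bonded back to C6. C6 carries a carbonyl oxygen outside the ring and has the nitrogen and O11 for ring neighbours. The nitrogen bears a hydrogen, C4 bears a hydroxyl group, and C2 bears a hydrogen. We count three bonds to hydrogen: one on nitrogen, one on the hydroxyl oxygen, one on C2.

The changes here run through the ring itself. C6-O11 breaks, and the ring of five is open. C6-C4 forms, and C6, the nitrogen and C4 are now a ring of three. C4-C2 drops to a single bond and C2-O11 rises to a double bond. C2, with its hydrogen and O11, ends as a formyl group attached to C4. The product `O=[C:6]1N[C:4]1(O)[CH:2]=[O:11]` is a lactam with three ring atoms, and its C4 carries the hydroxyl group and the formyl group. One bond forms and one breaks, and each of the three hydrogens stays on the atom where it began. The reacting atoms C6, C4, C2 and O11 form a ring of four at the saddle point.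

For the second reaction, in kcal/mol: 66.7 in electronic energy, 63.5 with zero-point energy, 63.9 as an enthalpy, 62.9 as a free energy (harmonic, 1 atm), 62.9 as a free energy (low modes after Grimme, 1 M). A move of the standard state from 1 atm to 1 M changes neither free-energy barrier: one species goes in and one saddle point comes out in each reaction. Apart from the standard state, the last step moves the first reaction's barrier by -0.3 and the second's by 0.0 kcal/mol: the low modes' treatment after Grimme.

Side by side, then, read off the drawings. Alike: one molecule in, one out; a product ring of three atoms that contains a carbonyl carbon; a ring carbon in the product with no hydrogen and a heteroatom group on it; four reacting atoms in a ring at the saddle point. Unlike: one starting material is an open chain and the other is cyclic; one product ring is all carbon and the other holds a nitrogen; one reaction makes a ring where there was none, and the other trades a ring of five for a ring of three with a formyl group outside it. The two molecules also differ in their counts of carbons, oxygens and hydrogens, and there are further differences on the board.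

Sorting the pair by what goes in, what comes out and where the hydrogens are, one or more of the bonds that form or break in the first reaction end at a hydrogen atom, in the second reaction none does; both start from one molecule and end as one. For the ketene that ends as a cyclopropanone and the heterocycle that ends as a lactam, zero-point energy shifts the first reaction's barrier by -3.0 and the second's by -3.2 kcal/mol: the two steps are about the same. In the calculation, set against the bonds to hydrogen that we tallied off the drawings, above 2,500 cm-1 the first reaction has nine modes in the reactant and eight at the saddle point, the second three and three; in both the first count equals the number of bonds to hydrogen atoms. One drawing has a hydrogen changing its carbon and the other leaves every hydrogen on its atom; of the two zero-point steps the modes above 2,500 cm-1 give -4.2 in the first reaction and -1.1 kcal/mol in the second, 3.1 kcal/mol apart, the lower in the first reaction; all other modes together give +1.2 in the first and -2.1 kcal/mol in the second. Looking beyond our board, in 79 of 100 pairs of this kind the zero-point step is the lower where a hydrogen is among the atoms whose bonds form or break; in this pair the two steps are about the same. We set the ketene's hydrogen shift beside its relatives: among the 830 reactions from one molecule, where a hydrogen goes from carbon to carbon, the zero-point step has a median of -3.7 and its first and last tenth at -5.2 and -2.7 kcal/mol: the first reaction's, -3.0 kcal/mol, lies between these two tenths. For the heterocycle and its four reacting atoms, -3.2 kcal/mol is the second reaction's zero-point step; the 2,894 reactions from one molecule with no hydrogen among the atoms whose bonds form or break, whose changing bonds close a ring of four, have a median of -1.9, with the first tenth at -3.3 and the last at -0.8 kcal/mol: it lies between the two tenths. Back to the two ring closures on the board: in electronic energy and in free energy (low modes after Grimme, 1 M) alike the two barriers lie within 1.0 kcal/mol of each other.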